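What can be read off the drawing alone? The reactant `[H]/N=[CH:1]\[N:9](C)O[C:3](C)=[O:7]` has a nitrogen, N9, that bears a methyl group, the formimidoyl carbon C1 and an oxygen. That oxygen is joined to the acetyl carbon C3, which carries its own methyl group and the carbonyl oxygen O7. C1 carries one hydrogen and is doubly bonded to an imine nitrogen. In the product `[H]/N=[CH:1]\[O:7][C@@:3]1(C)O[N:9]1C` the same C3 sits in a three-membered ring with N9 and the bridging oxygen, and O7 now holds C1.

Which bonds must change for that? N9-C3 forms and closes the small ring. C1-O7 forms. N9-C1 breaks. C3-O7 drops to a single bond. The four reacting atoms N9, C3, O7 and C1 make a ring of four atoms at the transition state.

What would one expect without any number? The forecaster mistook the lone pair on N9 for the only nucleophile within reach of the carbonyl carbon, though the imine nitrogen could also reach that carbon. It reasoned that attack by N9 would push electron density onto O7, and that O7 could then capture C1 while N9 lets go of it. So ring closure was expected to come first and the transfer of the formimidoyl group second, as two stages over one saddle. The forecaster thought that the product gives up a carbonyl and a delocalised amidine for a small ring with a weak oxygen-nitrogen bond. From this it expected a transition state close to the product side. The forecaster judged that closing the ring while cutting a conjugated bond should be costly, and it named a figure for the barrier.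

What has to be fixed before any number can be trusted? Two conventions. On energies, energies are given in electronic energy at B3LYP-D3(BJ)/def2-SVP in the gas phase, unless something else is named, and a barrier is counted from the minimum at the reactant end of the path. On bonding, the bond orders are of Wiberg's kind, in the IAO basis.

Where do the atoms stand in the opening part of the stretch? The thing to look at is the gap between N9 and C3, set against the two bonds at C1: the calculation gives that at 26% of the stretch of the path in which the bonds change the electronic energy at B3LYP-D3(BJ)/def2-SVP in the gas phase is 42.4 kcal/mol above the minimum at the reactant end of the path, with N9-C3 at 1.70 Å (bond order 0.41), C1-O7 at 2.38 Å (0.03), N9-C1 at 1.47 Å (0.93).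

Does the sequence need more than one point to be settled? The calculation follows each bond over the whole stretch, and N9-C3 is half changed at 30% of the stretch of the path in which the bonds change. For the bond that must break, N9-C1 is half changed at 59% of that stretch. On the sequence: the blind forecast that N9-C3 would change before N9-C1 along the path holds: along the path N9-C1 lags behind N9-C3. The new bond to oxygen is placed in the same way, and along the path C1-O7 lags behind N9-C3.

Where is the top? According to the calculation, the transition state comes at 63% of the stretch of the path in which the bonds change. On its position: the blind forecast that the transition state would be late holds: judged by how far the bond changes have come, the transition state is late. On the shape of the path: the forecast that the path would run in two stages does not hold: the path runs in one stage.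

How high is that top? The calculation gives a barrier of 67.1 kcal/mol in electronic energy above the minimum at the reactant end of the path at B3LYP-D3(BJ)/def2-SVP in the gas phase. Does a second functional with a bigger basis tell otherwise? On the same geometry it gives a barrier of 65.3 kcal/mol in electronic energy above the minimum at the reactant end of the path at ωB97M-V/def2-TZVP//B3LYP-D3(BJ)/def2-SVP in the gas phase. On the height: the blind forecast of 44.0 kcal/mol for the barrier in electronic energy above the minimum at the reactant end of the path at B3LYP-D3(BJ)/def2-SVP in the gas phase came out 23.1 kcal/mol too low.

What remains to check is the far end of the stretch, where the small ring and the link from O7 to C1 are the things to inspect: the calculation gives that at 99% of the stretch of the path in which the bonds change the electronic energy at B3LYP-D3(BJ)/def2-SVP in the gas phase is 44.3 kcal/mol above the minimum at the reactant end of the path, with N9-C3 at 1.40 Å (bond order 0.96), C1-O7 at 1.43 Å (0.90), N9-C1 at 2.23 Å (0.08).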